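`CC(=O)C[C@:4]1([Br:2])[N:8]=[N:9]1`

Start with C4, the atom everything here turns on. You can see that it carries a bromine atom, Br2, and a methylene group, and one bond beyond that methylene sits a ketone carbonyl with its methyl group. C4 is also bonded to two nitrogens, N8 and N9, and these two nitrogens share a double bond. Count the atoms of that ring and you reach three.

Now write the step out in full: `CC(=O)C[C@:4]1([Br:2])[N:8]=[N:9]1>>CC(=O)C[C:4][Br:2].[N:8]#[N:9]`. The step drawn here, read from left to right, is a loss of dinitrogen from a diazirine to a carbene.

What must change? Read the two sides against each other. C4-N8 breaks and C4-N9 breaks. N8-N9 is drawn double on the left and triple on the right. On the right, C4 keeps Br2 and the methylene group and has nothing else attached. What about the ketone end? It is drawn alike on both sides.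

So here is today's question: how many numbers can one saddle point carry under the name of barrier? How high is it in the first place? Does the level of theory move it? Does a surrounding medium move it?

Let me fix our convention: what follows is electronic energy at ωB97M-V/def2-TZVP on geometries from B3LYP-D3(BJ)/def2-SVP in the gas phase wherever nothing else is named, with each barrier counted from the reactant at its lowest located minimum. For this saddle point, the calculation gives a barrier of 35.3 kcal/mol at ωB97M-V/def2-TZVP//B3LYP-D3(BJ)/def2-SVP in the gas phase, in electronic energy, above the reactant at its lowest located minimum.

Next, you keep the geometries and change the level. What comes out? On the geometries optimised at B3LYP-D3(BJ)/def2-SVP, the saddle point's and those of the minima on both sides, the barrier in electronic energy above the reactant at its lowest located minimum in the gas phase comes to 35.0 kcal/mol at B3LYP-D3(BJ)/def2-SVP, 32.7 kcal/mol at B3LYP-D3(BJ)/6-31G(d), 41.4 kcal/mol at PBE0-D3(BJ)/def2-SVP and 35.3 kcal/mol at ωB97M-V/def2-TZVP.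

How does each shift look against the level of the geometries themselves? Take the smaller basis comparison in the same functional family: from B3LYP-D3(BJ)/def2-SVP to B3LYP-D3(BJ)/6-31G(d)//B3LYP-D3(BJ)/def2-SVP the barrier, counted from the reactant at its lowest located minimum, falls by 2.3 kcal/mol; both barriers are in electronic energy in the gas phase. Then take the other functional: from B3LYP-D3(BJ)/def2-SVP to PBE0-D3(BJ)/def2-SVP//B3LYP-D3(BJ)/def2-SVP the barrier, counted from the reactant at its lowest located minimum, rises by 6.4 kcal/mol; both barriers are in electronic energy in the gas phase.

And the medium? Two solvents and two continuum models for each make four cases for you to go through. At B3LYP-D3(BJ)/def2-SVP, in electronic energy, a conductor-like polarizable continuum model of acetonitrile in place of the gas phase moves the barrier, counted from the reactant at its lowest located minimum, by 0.5 kcal/mol, which counts as about the same. With the second model, at B3LYP-D3(BJ)/def2-SVP, in electronic energy, the SMD (solvation model based on density) continuum model of acetonitrile in place of the gas phase raises the barrier, counted from the reactant at its lowest located minimum, by 1.1 kcal/mol. Now switch the solvent: at B3LYP-D3(BJ)/def2-SVP, in electronic energy, a conductor-like polarizable continuum model of toluene in place of the gas phase moves the barrier, counted from the reactant at its lowest located minimum, by 0.2 kcal/mol, which counts as about the same. For the remaining case, at B3LYP-D3(BJ)/def2-SVP, in electronic energy, the SMD (solvation model based on density) continuum model of toluene in place of the gas phase moves the barrier, counted from the reactant at its lowest located minimum, by 0.6 kcal/mol, which counts as about the same.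

Where does the step lead? The step shows an 11.5 kcal/mol reaction energy at B3LYP-D3(BJ)/def2-SVP in the gas phase, in electronic energy, between the minima at the two ends of the path. The path shows a 7.3 kcal/mol reaction energy at ωB97M-V/def2-TZVP//B3LYP-D3(BJ)/def2-SVP in the gas phase, in electronic energy, between the minima at the two ends of the path.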